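The bonds to be made and broken stand in the labels of the reaction `CC[C@H:4]([NH:7]C=O)[CH3:9]>>CC[C-:4]=[NH+:7]C=O.[CH4:9]`. In this step a carbon-hydrogen bond forms, a carbon-carbon bond breaks, a carbon-hydrogen bond breaks and a carbon-nitrogen single bond becomes a double bond; the steps of its class, steps that start from one molecule, taken from two public data sets and computed anew, all share this pattern of bonds between the same elements. For the class it counts which bonds change and which of them share an atom, nothing else in the molecule; no member has more than 10 non-hydrogen atoms.

The reactant is a secondary formamide, neutral and free of formal charges. Its nitrogen N7 carries one hydrogen, a formyl group and the carbon C4. C4 is a stereocentre with four different groups: the hydrogen H4, the methyl carbon C9, an ethyl group and N7. H4 and C9 are thus neighbours on C4, and both bonds that tie them to that carbon are lost in this one step. C4-C9 breaks, C4-H4 breaks, and C9-H4 forms, so the methyl group departs with H4 as methane, one of two product molecules. C4-N7 rises to a double bond. In the other product, C4 bears the ethyl group and the double bond to N7, has a formal negative charge and is a stereocentre no longer, while N7 has a formal positive charge. The single reactant molecule thus gives a charge-separated species and a neutral alkane. At the saddle point, three of the four named atoms form a ring, and the fourth lies outside it.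

Both barriers count from the minimum at the reactant end of the path, at B3LYP-D3(BJ)/def2-SVP in the gas phase, with geometries and harmonic frequencies of that level; in this class one molecule passes through the saddle point. To the electronic barrier is added the change in zero-point energy, the energy that a molecule's vibrations keep even at absolute zero. A correction of -5.7 kcal/mol leads from this step's barrier of 85.4 kcal/mol in electronic energy to 79.7 kcal/mol with zero-point energy. Over 89 counted steps of the class: a median correction of -5.0 kcal/mol, -5.6 kcal/mol to -4.2 kcal/mol for four in five; this step's correction lies under that range. With 5.0 kcal/mol taken off, the electronic barrier met the barrier with zero-point energy within 0.8 kcal/mol in at least four of five counted steps; the same serves for a further step of the class. Checked on this step itself: 80.4 kcal/mol from the rule, 79.7 kcal/mol from the calculation, a distance of 0.7 kcal/mol, inside the margin; the margin is the greater distance from the median to an end of the range, so a step past the end nearer the median may still fall inside it.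

How often such an estimate holds was counted on some computed cases of the class; for further cases it may hold less often.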